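`CO[B:8](OC)[C@H:1]1[CH:7]=[CH:3][CH:9]=[C:6]1c1ccncc1>>CO[B:8](OC)[C:6]1(c2ccncc2)[CH:1]=[CH:7][CH:3]=[CH:9]1`

`CO[B:8](OC)[C@@H:1]1[CH:7]=[CH:3][CH:9]=[C:6]1OC>>CO[B:8](OC)[C:6]1(OC)[CH:1]=[CH:7][CH:3]=[CH:9]1`

The two reactions drawn here belong to one class: read from left to right, each is a [1,5]-sigmatropic shift of a boryl group around a cyclopentadiene ring.

Same in both: a five-membered carbon ring with two ring double bonds, carrying a dimethoxyboryl group, meaning a boron with two methoxy groups on it. The atom labels match across the pair. In each reactant the boron, B8, is bonded to C1, a ring carbon that also holds a hydrogen. Going round the ring from C1: C7, C3, C9, C6, and C6 closes back onto C1. As drawn, the double bonds are C7-C3 and C9-C6. The drawn change is the same in both reactions: B8-C1 breaks and B8-C6 forms. In the same step, C1-C7 rises to a double bond, C9-C3 rises to a double bond, C6-C9 drops to a single bond and C3-C7 drops to a single bond. The one group that differs stands on C6, the atom gaining the bond to boron and the direct neighbour of C1. In the 4-pyridyl member it is a pyridine ring joined through the carbon opposite its nitrogen; in the methoxy member it is a methoxy group joined through its oxygen. That group keeps its place on C6 throughout. Each product is a cyclopentadiene whose C6 holds both the boron and the group, with a hydrogen on every other ring carbon.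

One set of geometries, from B3LYP-D3(BJ)/def2-SVP, serves both kinds of energy, and the harmonic frequencies come from there too; at 1.0 kcal/mol or less a gap counts as too close to call; the barriers are given at B3LYP-D3(BJ)/def2-SVP, in the gas phase, all of them; either member's barrier starts from the reactant at its lowest located minimum; for the free energies every molecule counts as an ideal gas at 1 atm and 298.15 K.

In electronic energy one finds a barrier of 21.9 kcal/mol for the 4-pyridyl member and of 25.1 kcal/mol for the methoxy member: the 4-pyridyl member has the lower barrier, by 3.2 kcal/mol.

The barriers in free energy are 21.5 kcal/mol for the 4-pyridyl member and 24.0 kcal/mol for the methoxy member; the gap is 2.5 kcal/mol, and the lower barrier is the 4-pyridyl member's.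

The barriers move by -0.4 kcal/mol for the 4-pyridyl member and by -1.1 kcal/mol for the methoxy member between electronic energy and free energy; the gap, the methoxy member's barrier less the 4-pyridyl member's, goes from +3.2 kcal/mol to +2.5 kcal/mol: a move of 0.7 kcal/mol.

Among 71 counted pairs that 53 reactions of the class form, the sizes of the moves have these medians: 0.6 kcal/mol for a barrier, 0.3 kcal/mol for a gap; for eight of ten gaps the move is 0.7 kcal/mol or less; of the 45 pairs whose gap is called in electronic energy, the order in free energy is the same in 36, the reverse in none and too close to call in 9; this pair is among those counted.

Where a further pair of the class comes in, carry the gap over from electronic energy to free energy unchanged and allow 0.7 kcal/mol, which covers eight cases of ten; a single barrier is another matter: its median move, 0.6 kcal/mol, is at least twice the gap's, 0.3 kcal/mol; none of these numbers says how accurate the harmonic treatment is.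

With 0.7 kcal/mol, the move of this pair's gap lies within the allowance of 0.7 kcal/mol; the order of the two holds, with the 4-pyridyl member the lower in electronic energy as in free energy.

How often such an estimate holds was counted on some computed cases of the class; for further cases it may hold less often.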